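`CC(C)/[CH:3]=[S+:9]/[O-:4].c1coc([CH:5]=[CH2:7])c1>>CC(C)[C@@H:3]1[S:9][O:4][C@H:5](c2ccco2)[CH2:7]1`

`CC(C)/[CH:3]=[S+:9]/[O-:4].Fc1ccccc1[CH:5]=[CH2:7]>>CC(C)[C@@H:3]1[S:9][O:4][C@H:5](c2ccccc2F)[CH2:7]1`

Taken from left to right as drawn, the one reaction is a 1,3-dipolar cycloaddition of a sulfine (a thiocarbonyl oxide) to an alkene and so is the other.

Same in both, the 2-furyl member and the 2-fluorophenyl member: the left-hand side has the sulfine, with an isopropyl group on C3, a double bond C3-S9, and O4 attached to S9. S9 carries the formal positive charge, O4 the formal negative one. Its partner on that side is an alkene with the double bond C7-C5, where C7 is a methylene end and C5 has one hydrogen plus the group that varies.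

The right-hand side is a single molecule in each reaction, built on a ring of five atoms: C3, S9, O4, C5, C7, and back to C3. Two bonds form: C3-C7 and O4-C5. Neither is there on the left. The two double bonds are gone: C3-S9 drops to a single bond, and C7-C5 drops to a single bond. The formal charges on S9 and O4 are gone as well.

The one change between members is the group on C5. In the 2-furyl member it is a furan ring, joined through the carbon next to the ring oxygen. In the 2-fluorophenyl member it is a benzene ring with fluorine on the carbon next to the point of attachment. On the left, this group stands on C5 as an alkene carbon. On the right, it stands on C5 as a ring carbon bonded to O4 and C7. On both sides, then, it is attached directly to an atom whose bonds change.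

Right-hand side less left-hand side, taken between the separate, relaxed molecules of the two sides: that is either member's reaction energy; the four reaction energies are electronic energies, computed for the gas phase; lower means more negative or less positive, and a lower member is named only where the two differ by more than 1.0 kcal/mol; at neither level is a structure relaxed again: reactants and products stand as optimised at B3LYP-D3(BJ)/def2-SVP.

At M06-2X/def2-TZVP, -32.9 kcal/mol is computed as the reaction energy of the 2-furyl member, -36.8 kcal/mol as that of the 2-fluorophenyl member; the difference comes to 3.9 kcal/mol, and the lower value belongs to the 2-fluorophenyl member.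

The 2-furyl member's reaction energy at ωB97M-V/def2-TZVP amounts to -32.8 kcal/mol, the 2-fluorophenyl member's to -36.7 kcal/mol: a difference of 3.9 kcal/mol, and the 2-fluorophenyl member lies lower.

Run the 2-fluorophenyl member's reaction forwards and the 2-furyl member's backwards, on paper: the energy of that exchange is the 2-fluorophenyl member's reaction energy less the 2-furyl member's.

The shifts from M06-2X/def2-TZVP to ωB97M-V/def2-TZVP are +0.1 kcal/mol (the 2-furyl member) and +0.1 kcal/mol (the 2-fluorophenyl member): the difference stays at -3.9 kcal/mol, the same to the tenth.

In this class, where 480 pairs of 376 reactions are counted, the median shift of a reaction energy is 0.6 kcal/mol in size, the median change of a difference 0.3 kcal/mol; eight in ten differences change by 0.7 kcal/mol or less; ranking is possible at M06-2X/def2-TZVP for 354 pairs: at ωB97M-V/def2-TZVP the ranking comes out the same in 334, opposite in none, too close to call in 20; this pair was itself counted.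

Looking ahead to the next pair of this class, the difference at M06-2X/def2-TZVP serves as the estimate at ωB97M-V/def2-TZVP, to within 0.7 kcal/mol eight times out of ten; in 334 of the 354 ranked pairs the lower member stays the same; one reaction energy alone shifts by 0.6 kcal/mol in the median, at least double the 0.3 kcal/mol of a difference; what is measured is the change of level, not the error of either level.

The rule holds exactly here: the difference is the same to the tenth at both settings; and the 2-fluorophenyl member keeps the lower reaction energy from M06-2X/def2-TZVP to ωB97M-V/def2-TZVP.

How often such an estimate holds was counted on some computed cases of the class; for further cases it may hold less often.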